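`[cH:6]1[cH:9][n:8][n:10][cH:5][n:3]1.C[CH:11]=[CH2:1]`

Notes to self on this step. The ring has six atoms, three of them nitrogen: C5 sits between N10 and N3, and C9 sits between N8 and C6. In the alkene, C11 carries the methyl group and C1 is the bare methylene end. As drawn: `[cH:6]1[cH:9][n:8][n:10][cH:5][n:3]1.C[CH:11]=[CH2:1]>>C[C@@H:11]1[C@H:9]2[CH:6]=[N:3][C@H:5]([N:10]=[N:8]2)[CH2:1]1`. As drawn, from left to right, this step is a Diels-Alder reaction of an azine with an alkene. Two bonds form, C9-C11 and C5-C1, and the product is bicyclic. N8-N10 rises to a double bond in one bridge, and C6-N3 rises to a double bond in the other, while the alkene's C1-C11 drops to a single bond.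

What one would expect from these structures alone comes first. The forecaster reasoned that a plain alkene with only a methyl group should be a weak partner. The forecaster expected the barrier to pay for disturbing the stabilisation of the ring. It reasoned that the nitrogens should already reduce the stabilisation to be lost. For the overall energy, the forecaster reasoned that exchanging two pi bonds for two sigma bonds should release energy. It expected the bicyclic framework, the nitrogen bridge and the lost stabilisation of the starting ring to offset that gain. The forecaster concluded that the step should run downhill on balance.

Time to put energies on this. Unless something else is named, an energy here is an electronic energy at ωB97M-V/def2-TZVP on geometries from B3LYP-D3(BJ)/def2-SVP in the gas phase, and a barrier is counted from the separated molecules. For the saddle point of this step, the calculation gives a barrier of 19.5 kcal/mol in electronic energy above the separated molecules at ωB97M-V/def2-TZVP//B3LYP-D3(BJ)/def2-SVP in the gas phase. On the height of that climb, the blind forecast of 26.0 kcal/mol for the barrier in electronic energy above the separated molecules at ωB97M-V/def2-TZVP//B3LYP-D3(BJ)/def2-SVP in the gas phase came out 6.5 kcal/mol too high.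

Now the same saddle point in other kinds of energy. Adding the vibrational ground state brings a barrier of 21.4 kcal/mol in electronic energy with zero-point energy above the separated molecules at ωB97M-V/def2-TZVP//B3LYP-D3(BJ)/def2-SVP in the gas phase. The next kind gives a barrier of 20.4 kcal/mol in enthalpy above the separated molecules at ωB97M-V/def2-TZVP//B3LYP-D3(BJ)/def2-SVP in the gas phase. Moving on, the step carries a barrier of 34.4 kcal/mol in free energy (harmonic, 1 atm) above the separated molecules at ωB97M-V/def2-TZVP//B3LYP-D3(BJ)/def2-SVP in the gas phase. Treating the low modes separately gives a barrier of 34.5 kcal/mol in free energy (low modes after Grimme, 1 atm) above the separated molecules at ωB97M-V/def2-TZVP//B3LYP-D3(BJ)/def2-SVP in the gas phase.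

The standard state of a free energy for dissolved molecules is a fixed reference concentration of each species, while the gas value refers to a fixed pressure. On that footing the step has a barrier of 32.5 kcal/mol in free energy (harmonic, 1 M) above the separated molecules at ωB97M-V/def2-TZVP//B3LYP-D3(BJ)/def2-SVP in the gas phase. The low-mode version comes to a barrier of 32.6 kcal/mol in free energy (low modes after Grimme, 1 M) above the separated molecules at ωB97M-V/def2-TZVP//B3LYP-D3(BJ)/def2-SVP in the gas phase.

Same geometries now, other levels. The barrier in electronic energy above the separated molecules in the gas phase, always with the saddle point and the minima on both sides as optimised at B3LYP-D3(BJ)/def2-SVP, comes to 15.9 kcal/mol at B3LYP-D3(BJ)/def2-SVP, 15.2 kcal/mol at M06-2X/6-31G(d), 18.7 kcal/mol at M06-2X/def2-TZVP, 19.6 kcal/mol at ωB97X-D/6-311+G(d,p) and 19.5 kcal/mol at ωB97M-V/def2-TZVP. Then the shifts, one at a time. In electronic energy in the gas phase, the change from B3LYP-D3(BJ)/def2-SVP to M06-2X/6-31G(d)//B3LYP-D3(BJ)/def2-SVP moves the barrier, counted from the separated molecules, by 0.7 kcal/mol, which counts as about the same. Next, in electronic energy in the gas phase, the change from B3LYP-D3(BJ)/def2-SVP to M06-2X/def2-TZVP//B3LYP-D3(BJ)/def2-SVP raises the barrier, counted from the separated molecules, by 2.8 kcal/mol. Then, in electronic energy in the gas phase, the change from B3LYP-D3(BJ)/def2-SVP to ωB97X-D/6-311+G(d,p)//B3LYP-D3(BJ)/def2-SVP raises the barrier, counted from the separated molecules, by 3.7 kcal/mol.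

The continuum models close this part. Going from the gas phase to a conductor-like polarizable continuum model of acetonitrile at B3LYP-D3(BJ)/def2-SVP, in electronic energy, moves the barrier, counted from the separated molecules, by 0.1 kcal/mol, which counts as about the same, and going from the gas phase to the SMD (solvation model based on density) continuum model of acetonitrile at B3LYP-D3(BJ)/def2-SVP, in electronic energy, moves the barrier, counted from the separated molecules, by 0.8 kcal/mol, which counts as about the same. For the other solvent, going from the gas phase to a conductor-like polarizable continuum model of toluene at B3LYP-D3(BJ)/def2-SVP, in electronic energy, moves the barrier, counted from the separated molecules, by 0.0 kcal/mol, which counts as about the same, and going from the gas phase to the SMD (solvation model based on density) continuum model of toluene at B3LYP-D3(BJ)/def2-SVP, in electronic energy, raises the barrier, counted from the separated molecules, by 1.6 kcal/mol.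

Now where the step leads. The path shows a -10.7 kcal/mol reaction energy in electronic energy between the minima at the two ends of the path at B3LYP-D3(BJ)/def2-SVP in the gas phase. The step ends with a -15.6 kcal/mol reaction energy in electronic energy between the minima at the two ends of the path at ωB97M-V/def2-TZVP//B3LYP-D3(BJ)/def2-SVP in the gas phase. The two sides show a -19.4 kcal/mol reaction energy in electronic energy between the separate, relaxed molecules of the two sides at ωB97M-V/def2-TZVP//B3LYP-D3(BJ)/def2-SVP in the gas phase. The blind forecast of -14.0 kcal/mol for the reaction energy in electronic energy between the separate, relaxed molecules of the two sides at ωB97M-V/def2-TZVP//B3LYP-D3(BJ)/def2-SVP in the gas phase came out 5.4 kcal/mol too high.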